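Start with the groups on the reactant, `C[CH:3](C)[C:9]1([S@:7](C)=[O:6])CCCC1`. It holds one five-membered carbon ring. C9, a ring carbon, carries no hydrogen: its four neighbours are two ring methylene carbons, S7 and C3. S7 is the sulfoxide sulfur, with a methyl group and O6 on it besides C9, and it is drawn as a stereocentre. C3 is the isopropyl carbon next door, with two methyl groups and its one hydrogen, H3. The whole step as drawn: `C[CH:3](C)[C:9]1([S@:7](C)=[O:6])CCCC1>>C[C:3](C)=[C:9]1CCCC1.C[S:7][OH:6]`. As drawn, from left to right, this step is a sulfoxide syn elimination. O6 takes up H3 from C3: H3-O6 forms and H3-C3 breaks. C9-S7 breaks too, and the sulfur fragment leaves the ring carbon. C3-C9 rises to a double bond: in the hydrocarbon product `C[C:3](C)=[C:9]1CCCC1`, C3 bears two methyl groups and C9 two ring methylene carbons at the ends of that new bond. The other product, `C[S:7][OH:6]`, has S7 bearing the methyl group and O6, now singly bonded to sulfur and carrying the former H3. The two barriers told here count from the reactant at its lowest located minimum; in this class one molecule passes through the saddle point; all at B3LYP-D3(BJ)/def2-SVP in the gas phase, the geometries and harmonic frequencies too. The energy that vibrations keep at absolute zero, the zero-point energy, differs between starting point and saddle point: that difference is added to the electronic barrier. For this step the calculation gives 22.8 kcal/mol in electronic energy and 18.3 kcal/mol with zero-point energy: its correction is -4.5 kcal/mol. With 127 of the class's steps counted the median correction is -3.9 kcal/mol; four in five range from -4.3 kcal/mol to -3.6 kcal/mol; the step told here lies under that range. The rule to carry over: electronic barrier less 3.9 kcal/mol gives the barrier with zero-point energy, within 0.4 kcal/mol for at least four in five counted steps. The rule's answer for this step is 18.9 kcal/mol, the calculated barrier 18.3 kcal/mol; they part by 0.6 kcal/mol: outside the margin. With the geometries unchanged, a better level, ωB97M-V/def2-TZVP, gives this step an electronic barrier of 35.8 kcal/mol.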